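B: How high is the wall in front of this step?

A: Start from the drawing: `Fc1ccc([CH2:1][C:9][Cl:8])cc1>>Fc1ccc(/[CH:1]=[CH:9]\[Cl:8])cc1`. The step drawn here, read from left to right, is a 1,2-shift of hydrogen in a singlet carbene.

B: Then which bonds have to change?

A: H1-C9 forms and H1-C1 breaks. C1-C9 rises to a double bond. C1 carries two hydrogens and the fluorinated ring in the reactant, and C9 carries only Cl8 beside C1. Cl8 stays on C9 in the product, where C9 also holds the former H1, and the ring stays on C1.

B: Do Cl8 on C9 and the ring on C1 take part in the shift, or do they only stand by?

A: The drawing leaves that open, and it leaves open how far H1 has travelled at the saddle point. The structures name the atoms, and the rest belongs to the calculation.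

B: H1 has to cross from C1 to its neighbour. Where does it stand at the saddle point?

A: The optimised structure has lengths of 1.40 Å for H1-C9 and 1.25 Å for H1-C1 at the transition state. The path opens with an H1-C1 distance of 1.11 Å at the reactant end of the path and closes with an H1-C9 distance of 1.09 Å at the product end of the path. For the next question, by bond order is meant the Wiberg bond order in the IAO basis, by charge the IAO charge, at B3LYP-D3(BJ)/def2-SVP.

B: How far has each bond come, then?

A: The saddle point has an H1-C9 bond order of 0.36 at the transition state and an H1-C1 bond order of 0.53. H1-C9 has covered 36% of the way to its product bond order, and H1-C1 has covered 40% of the way to its product bond order. The two forming and breaking bonds have made 38% of their change in bond order on average, and this is an early transition state.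

B: And the carbon skeleton, with C9-Cl8 beside it?

A: The saddle point also carries a C1-C9 bond order of 1.38 at the transition state and a C9-Cl8 bond order of 1.10.

B: Does the path pause anywhere on its way across?

A: The path runs in one stage, and the saddle point has a single imaginary frequency of 976i cm-1.

B: Which carbon takes up electrons as H1 crosses? Take the reactant end beside the saddle point for each atom.

A: The calculation sets a charge of -0.16 e on C9 at the reactant end of the path beside a charge of -0.26 e on C9 at the transition state. The other carbon shows a charge of -0.27 e on C1 at the reactant end of the path beside a charge of -0.16 e on C1 at the transition state. The moving hydrogen shows a charge of 0.18 e on H1 at the reactant end of the path beside a charge of 0.25 e on H1 at the transition state.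

B: Now the wall itself. How firm is its height across the methods?

A: What follows is electronic energy at ωB97M-V/def2-TZVP on geometries from B3LYP-D3(BJ)/def2-SVP in the gas phase, with each barrier counted from the reactant at its lowest located minimum, wherever nothing else is named. Keeping the structures of the saddle point and of the minima on both sides as B3LYP-D3(BJ)/def2-SVP gave them, the barrier in electronic energy above the reactant at its lowest located minimum in the gas phase is 9.2 kcal/mol at B3LYP-D3(BJ)/def2-SVP, 10.2 kcal/mol at B3LYP-D3(BJ)/def2-TZVP, 8.3 kcal/mol at PBE0-D3(BJ)/def2-TZVP, 9.9 kcal/mol at ωB97X-D/def2-TZVP and 9.9 kcal/mol at ωB97M-V/def2-TZVP.

B: And where does the step end?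

A: It ends with a -59.4 kcal/mol reaction energy in electronic energy between the reactant and the product, each at its lowest located minimum at ωB97M-V/def2-TZVP//B3LYP-D3(BJ)/def2-SVP in the gas phase.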